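`c1cc(C[C:9](Cc2ccncc2)=[O+:7][O-:1])ccn1`

Take nothing on trust, and start with the drawing alone. The carbon labelled C9 carries two methylene groups, and each of these leads on to a pyridine ring, attached at the ring carbon across from the nitrogen. The two arms are drawn alike. C9 bears no hydrogen. It is double-bonded to O7, which carries a formal positive charge, and O7 is joined to O1, which carries a formal negative charge. The reaction as drawn is `c1cc(C[C:9](Cc2ccncc2)=[O+:7][O-:1])ccn1>>c1cc(C[C:9]2(Cc3ccncc3)[O:1][O:7]2)ccn1`. As drawn, from left to right, this step is a closure of a carbonyl oxide to a dioxirane.

Read the two sides against each other, atom by atom. C9-O1 forms. C9-O7 drops to a single bond. The oxygen-oxygen bond is drawn on both sides, and both formal charges are gone on the right. The right-hand structure holds a three-membered ring of one carbon and two oxygens. The methylene groups and the pyridine rings are drawn unchanged. The drawing leaves open how high the path climbs and where the transition state stands. For those answers a sceptic turns to the calculation and to its terms. The level is B3LYP-D3(BJ)/def2-SVP in the gas phase and the energies are given in electronic energy, unless something else is named; a barrier is counted from the minimum at the reactant end of the path. Bond orders are Wiberg bond orders in the IAO basis and charges are IAO charges.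

Now to the bond that has to close, C9-O1. How far apart do C9 and O1 stand, at what bond order, and at what energy? At 4% of the stretch of the path in which the bonds change the electronic energy at B3LYP-D3(BJ)/def2-SVP in the gas phase is 20.5 kcal/mol above the minimum at the reactant end of the path, with C9-O1 at 2.02 Å (bond order 0.35). Where does the transition state lie? The transition state comes at 6% of the stretch of the path in which the bonds change. How high does that saddle point stand? The climb comes out as a barrier of 20.6 kcal/mol in electronic energy above the minimum at the reactant end of the path at B3LYP-D3(BJ)/def2-SVP in the gas phase. Beside it stands a barrier of 17.7 kcal/mol in electronic energy above the minimum at the reactant end of the path at ωB97M-V/def2-TZVP//B3LYP-D3(BJ)/def2-SVP in the gas phase. How far has the bond change come by then, and is that figure the same thing as the per cent of the stretch? Judged by how far the bond change has come at the transition state, 11% (under 40% early, over 60% late), the transition state is early; the per cent of the stretch says where it lies on the way, which is another measure. The path runs in one stage.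

Stay with C9-O1 and ask for its midpoint: where does this bond reach the middle of its change? C9-O1 reaches half of its change at 41% of the stretch of the path in which the bonds change. And C9-O1 itself, further along: what length, what bond order, what energy? At 47% of the stretch of the path in which the bonds change the electronic energy at B3LYP-D3(BJ)/def2-SVP in the gas phase is 13.2 kcal/mol above the minimum at the reactant end of the path, with C9-O1 at 1.78 Å (bond order 0.65). At 47% of that stretch the path is not yet at its end: the energy there lies 33.6 kcal/mol above the minimum at the product end of the path. The step has a -20.4 kcal/mol reaction energy in electronic energy between the minima at the two ends of the path at B3LYP-D3(BJ)/def2-SVP in the gas phase.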